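How high is the barrier for this step, and how does the number differ from level to level: `C[C:3]1=[CH:5][CH2:1][C:8](c2cc(F)cc(F)c2)=[CH:9][CH2:6]1>>C[c:3]1[cH:5][cH:1][c:8](-c2cc(F)cc(F)c2)[cH:9][cH:6]1.[H][H]`?

Start with the bonds: H1-H6 has to form, while H1-C1 and C6-H6 have to break. The step drawn here, read from left to right, is a loss of dihydrogen from a cyclohexa-1,4-diene to an arene.

Now read the ring as drawn. It has six members, and C1 and C6 are its two saturated carbons, facing each other across the ring. C1 is joined to C5 and C8, and C6 is joined to C3 and C9. C3 carries the methyl group and C8 carries the difluorophenyl ring. Once both hydrogens have left, C1-C5, C1-C8, C3-C6 and C6-C9 gain double-bond character, and the six-membered ring is the arene ring of the product.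

The saddle point and the minima on both sides were optimised at B3LYP-D3(BJ)/def2-SVP in the gas phase, and each other level is a single point on those geometries. Two questions are open. How high does the saddle point stand above the diene? On which side of zero does the reaction energy lie?

Before any numbers, one convention: energies are given in electronic energy at B3LYP-D3(BJ)/def2-SVP in the gas phase, unless something else is named, and a barrier is counted from the reactant at its lowest located minimum. Begin with the level that produced the geometries. The step has a 46.5 kcal/mol barrier in electronic energy above the reactant at its lowest located minimum at B3LYP-D3(BJ)/def2-SVP in the gas phase. For its two ends, the calculation arrives at a reaction energy in electronic energy between the separate, relaxed molecules of the two sides at B3LYP-D3(BJ)/def2-SVP in the gas phase that comes to -0.3 kcal/mol.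

Next in line is B3LYP/def2-SVP, on the same geometries. The step meets a 48.8 kcal/mol barrier in electronic energy above the reactant at its lowest located minimum at B3LYP/def2-SVP//B3LYP-D3(BJ)/def2-SVP in the gas phase, alongside a reaction energy in electronic energy between the separate, relaxed molecules of the two sides at B3LYP/def2-SVP//B3LYP-D3(BJ)/def2-SVP in the gas phase that comes to -1.6 kcal/mol. Set against B3LYP-D3(BJ)/def2-SVP, B3LYP/def2-SVP//B3LYP-D3(BJ)/def2-SVP raises the barrier, counted from the reactant at its lowest located minimum, by 2.3 kcal/mol, both in electronic energy in the gas phase.

Now the basis set changes, with B3LYP-D3(BJ)/6-31G(d). Here the saddle point carries a 49.0 kcal/mol barrier in electronic energy above the reactant at its lowest located minimum at B3LYP-D3(BJ)/6-31G(d)//B3LYP-D3(BJ)/def2-SVP in the gas phase, alongside a reaction energy in electronic energy between the separate, relaxed molecules of the two sides at B3LYP-D3(BJ)/6-31G(d)//B3LYP-D3(BJ)/def2-SVP in the gas phase that comes to -0.8 kcal/mol. Set against B3LYP-D3(BJ)/def2-SVP, B3LYP-D3(BJ)/6-31G(d)//B3LYP-D3(BJ)/def2-SVP raises the barrier, counted from the reactant at its lowest located minimum, by 2.5 kcal/mol, both in electronic energy in the gas phase.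

The same basis set returns in B3LYP/6-31G(d). The step then has a 51.3 kcal/mol barrier in electronic energy above the reactant at its lowest located minimum at B3LYP/6-31G(d)//B3LYP-D3(BJ)/def2-SVP in the gas phase, alongside a reaction energy in electronic energy between the separate, relaxed molecules of the two sides at B3LYP/6-31G(d)//B3LYP-D3(BJ)/def2-SVP in the gas phase that comes to -2.2 kcal/mol. Set against B3LYP-D3(BJ)/def2-SVP, B3LYP/6-31G(d)//B3LYP-D3(BJ)/def2-SVP raises the barrier, counted from the reactant at its lowest located minimum, by 4.8 kcal/mol, both in electronic energy in the gas phase.

Two levels remain, PBE0-D3(BJ)/def2-TZVP and ωB97X-D/def2-TZVP. Take them in that order. The first brings a 46.4 kcal/mol barrier in electronic energy above the reactant at its lowest located minimum at PBE0-D3(BJ)/def2-TZVP//B3LYP-D3(BJ)/def2-SVP in the gas phase, alongside a reaction energy in electronic energy between the separate, relaxed molecules of the two sides at PBE0-D3(BJ)/def2-TZVP//B3LYP-D3(BJ)/def2-SVP in the gas phase that comes to 2.6 kcal/mol. Set against B3LYP-D3(BJ)/def2-SVP, PBE0-D3(BJ)/def2-TZVP//B3LYP-D3(BJ)/def2-SVP moves the barrier, counted from the reactant at its lowest located minimum, by 0.1 kcal/mol, which counts as about the same, both in electronic energy in the gas phase. The second brings a 51.7 kcal/mol barrier in electronic energy above the reactant at its lowest located minimum at ωB97X-D/def2-TZVP//B3LYP-D3(BJ)/def2-SVP in the gas phase, alongside a reaction energy in electronic energy between the separate, relaxed molecules of the two sides at ωB97X-D/def2-TZVP//B3LYP-D3(BJ)/def2-SVP in the gas phase that comes to 2.5 kcal/mol. Set against B3LYP-D3(BJ)/def2-SVP, ωB97X-D/def2-TZVP//B3LYP-D3(BJ)/def2-SVP raises the barrier, counted from the reactant at its lowest located minimum, by 5.2 kcal/mol, both in electronic energy in the gas phase.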